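How far apart do two calculations put the barrier of this epoxide rearrangement, and what should I allow for on the next step like it?

Let us read the groups off the drawing, `C[C@:1]1([C@H:9](C)[O:6]N)C[O:2]1>>C[C@:1]1([O:6]N)C[O:2][C@@H:9]1C`: C1 is the oxirane carbon that bears a methyl group and has C9 as its neighbour outside the ring, while C9 bears a methyl group, one hydrogen and O6, and O6 carries an amino group. In this step two carbon-oxygen bonds form and two carbon-oxygen bonds break; the steps of its class, steps that start from one molecule, taken from two public data sets and computed anew, all share this pattern of bonds between the same elements. The sorting looks at the changing bonds and at which of them share an atom, at nothing beyond in the molecule; the members hold up to 9 non-hydrogen atoms.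

Now take the ring and the changes one at a time. The oxirane has three members: C1, a methylene carbon and O2. C1 and C9 are both stereocentres. C1-O2 breaks and the oxirane opens. C9-O6 breaks and the aminooxy group, O6 with its amino group, is lost from C9. The new bond C9-O2 closes a four-membered oxetane ring of C1, the methylene carbon, O2 and C9. The new bond C1-O6 puts the aminooxy group on C1, which now bears it beside its methyl group, and C9 now bears the ring oxygen O2. At the saddle point, the reacting atoms C1, O6, C9 and O2 form a ring of four atoms.

Gas phase, electronic energies, barriers from the minimum at the reactant end of the path; the geometries come from B3LYP-D3(BJ)/def2-SVP. The barrier of this step: 84.2 kcal/mol at M06-2X/def2-TZVP; 76.7 kcal/mol at ωB97M-V/def2-TZVP; the move, -7.5 kcal/mol. The class's own record, 127 steps computed alike: a median move of -5.4 kcal/mol, eight of ten from -6.3 kcal/mol to -3.8 kcal/mol: this step lies under the lower end of that span. For a next step computed alike expect the barrier at ωB97M-V/def2-TZVP within 1.6 kcal/mol of its barrier at M06-2X/def2-TZVP plus the class's median: in the class itself that held for eight of ten or more of the steps. This step's own two misses: 7.5 kcal/mol with nothing added, 2.1 kcal/mol with the median added (78.8 kcal/mol against 76.7 kcal/mol); the second is outside the allowance. This step is one of the 127 steps counted.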